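How far along its path does the saddle point of this step lie, and does that go with the rest of its class?

Let us go slowly and begin at the reactant end of the path, where every bond still stands as drawn on the left: `CC[C:8](=[C:6]=[O:1])[C:2](C)=[O:9].[CH2:10]=[O:4]>>CC[C:8]1=[C:2](C)[O:9][CH2:10][O:4][C:6]1=[O:1]`. As drawn, from left to right, this step is a [4+2] cycloaddition of an alpha-oxoketene with a carbonyl compound to a 1,3-dioxin-4-one.

Take the two molecules on the left one at a time. One of them, `CC[C:8](=[C:6]=[O:1])[C:2](C)=[O:9]`, is the alpha-oxoketene. Its ketene unit is the row O1, C6, C8, and C6 carries a double bond to each of its two neighbours. C8 bears two groups: an ethyl group and an acetyl group. The carbonyl carbon of that acetyl group is C2, which bears a methyl group and a double bond to O9. The other molecule, `[CH2:10]=[O:4]`, is formaldehyde, the carbonyl compound of the step. C10 is its methylene end, with two hydrogens on it, and O4 is its oxygen.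

Now read along the atoms O9, C2, C8 and C6. The bonds between them are drawn double, single and double. Formaldehyde brings one further double bond, between C10 and O4.

Which bonds must change? Two bonds form. O9-C10 is a new bond that joins the acetyl oxygen to the methylene carbon. C6-O4 is a new bond that joins the ketene carbon to the oxygen of formaldehyde. Three drawn double bonds give way. O9-C2 drops to a single bond. C8-C6 drops to a single bond. C10-O4 drops to a single bond. In exchange, C2-C8 rises to a double bond. C6-O1 is drawn double on both sides of the arrow. Every atom on the left reappears on the right, and no fragment leaves.

On the right stands `CC[C:8]1=[C:2](C)[O:9][CH2:10][O:4][C:6]1=[O:1]`, with one ring of six atoms, which run C8, C2, O9, C10, O4, C6 and back to C8. C10 is now a methylene group between two ring oxygens, O9 and O4. C6 is a carbonyl carbon, bonded to O1, O4 and C8. The ethyl group remains on C8 and the methyl group on C2, so each end of the ring's carbon-carbon double bond carries one alkyl group.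

A bond's progress is the share made of its change in Wiberg bond order from end to end of the path; the energies, electronic, in the gas phase, at B3LYP-D3(BJ)/def2-SVP, count from the complex of the two partners. 6.5 kcal/mol is the barrier, -32.5 kcal/mol the reaction energy. At the saddle point O9-C10 measures 2.14 Å (bond order 0.19) and C6-O4 measures 2.15 Å (bond order 0.17). There the two forming bonds have come 17% of their way on the mean; in its class, 179 steps computed alike, the median is 23% and eight of ten lie between 17% and 31%: this step lies at the lower edge of that span, within a point of its end. Cut in two at their median reaction energy, -23.6 kcal/mol, these steps part so: the more downhill half has its saddle points at a median of 21%, the other half at 26%: in this class the bonds have come less far at the saddle points of the more downhill steps; this step is of the more downhill half. Three classes, computed alike and ordered by their median reaction energies, each with that median and, behind it, the median of how far the bonds have come at its saddle points: a 1,3-dipolar cycloaddition of a diazo compound to an alkyne, 277 steps: -44.4 kcal/mol, 26%; this step's class, 179 steps: -23.6 kcal/mol, 23%; a loss of carbon dioxide from a 1,3,4-oxadiazol-2(3H)-one to a nitrile imine, 98 steps: +38.4 kcal/mol, 69%. In this step's class the bonds have come within 8 points of the class's median in eight of ten or more of the steps: so much to allow for on a next step of the class; less far the more downhill that next step is.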